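The reactant `C/[CH:9]=[N:5]\[N:4](N)[C:7]#N` carries a methyl group and a hydrogen on C9, which is double-bonded to N5; N5 is singly bonded to N4, and N4 bears an amino group and a cyano group, attached through C7. The product `C[CH:9]([C:7]#N)/[N:5]=[N:4]/N` contains the same atoms in a new arrangement: C9 bears the methyl group, the hydrogen and the cyano group, attached through C7, and is singly bonded to N5, while N5 is double-bonded to N4, which bears the amino group. Read from the two drawings, the cyano group has passed from N4 across N5 to C9. C9-C7 forms and N4-C7 breaks. In the same step, N4-N5 rises to a double bond and C9-N5 drops to a single bond.

At the saddle point, the reacting atoms C9, N5, N4 and C7 form a ring of four atoms. That saddle point and the minima on both sides were optimised at B3LYP-D3(BJ)/def2-SVP in the gas phase, and every other level named below is a single point on those geometries. How high is the barrier to this passage of the cyano group, what is the reaction energy, and how far do these numbers differ from level to level? The discussion concerns this one saddle point. The level is B3LYP-D3(BJ)/def2-SVP in the gas phase and the energies are given in electronic energy, unless something else is named; a barrier is counted from the minimum at the reactant end of the path.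

For the passage of the cyano group, the calculation finds a barrier in electronic energy above the minimum at the reactant end of the path at B3LYP-D3(BJ)/def2-SVP in the gas phase that comes to 57.7 kcal/mol. The step itself carries a reaction energy of -17.5 kcal/mol in electronic energy between the minima at the two ends of the path at B3LYP-D3(BJ)/def2-SVP in the gas phase.

Three further levels remain. The first of them, on those geometries, yields a barrier in electronic energy above the minimum at the reactant end of the path at B3LYP/def2-SVP//B3LYP-D3(BJ)/def2-SVP in the gas phase that comes to 57.6 kcal/mol. Beside it stands a reaction energy of -18.3 kcal/mol in electronic energy between the minima at the two ends of the path at B3LYP/def2-SVP//B3LYP-D3(BJ)/def2-SVP in the gas phase. Set against B3LYP-D3(BJ)/def2-SVP, B3LYP/def2-SVP//B3LYP-D3(BJ)/def2-SVP moves the barrier, counted from the minimum at the reactant end of the path, by 0.1 kcal/mol, which counts as about the same, both in electronic energy in the gas phase.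

The remaining two levels differ from the geometry's own level in both method and basis set. The next, on the same geometries, brings a barrier in electronic energy above the minimum at the reactant end of the path at M06-2X/def2-TZVP//B3LYP-D3(BJ)/def2-SVP in the gas phase that comes to 62.4 kcal/mol. For the step as drawn, the same geometries return a reaction energy of -18.5 kcal/mol in electronic energy between the minima at the two ends of the path at M06-2X/def2-TZVP//B3LYP-D3(BJ)/def2-SVP in the gas phase. Set against B3LYP-D3(BJ)/def2-SVP, M06-2X/def2-TZVP//B3LYP-D3(BJ)/def2-SVP raises the barrier, counted from the minimum at the reactant end of the path, by 4.7 kcal/mol, both in electronic energy in the gas phase.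

The last, again on those geometries, comes out as a barrier in electronic energy above the minimum at the reactant end of the path at ωB97M-V/def2-TZVP//B3LYP-D3(BJ)/def2-SVP in the gas phase that comes to 60.5 kcal/mol. The two ends of the step are then separated by a reaction energy of -20.3 kcal/mol in electronic energy between the minima at the two ends of the path at ωB97M-V/def2-TZVP//B3LYP-D3(BJ)/def2-SVP in the gas phase. Set against B3LYP-D3(BJ)/def2-SVP, ωB97M-V/def2-TZVP//B3LYP-D3(BJ)/def2-SVP raises the barrier, counted from the minimum at the reactant end of the path, by 2.8 kcal/mol, both in electronic energy in the gas phase.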